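`C[SiH2:3][CH2:5]/[CH:9]=[CH:6]/C(F)(F)F`

Take a look with me at the reactant, and start at the silicon. Si3 carries a methyl group and two hydrogens, and its remaining bond runs to C5, a methylene carbon. C5 is joined to C9, and C9 is joined by a double bond to C6. C6 bears one hydrogen and the trifluoromethyl group. Here is the whole change as drawn: `C[SiH2:3][CH2:5]/[CH:9]=[CH:6]/C(F)(F)F>>C[SiH2:3][C@@H:6](C(F)(F)F)[CH:9]=[CH2:5]`. As drawn, from left to right, this step is a 1,3-silyl shift of an allylsilane.

Now compare the two sides for yourself. On the right, Si3 is bonded to C6, and C6 keeps its hydrogen and the trifluoromethyl group. C5 has become a terminal methylene carbon, double-bonded to C9. You can see that C9 is the middle carbon of the chain C5, C9, C6 on both sides, and that it keeps its one hydrogen. The methyl group and the two hydrogens stay on Si3 throughout the drawing. C6 on the right carries four different substituents: the silyl group, a hydrogen, the trifluoromethyl group and the vinyl group.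

Read the bonds off in the same way. Si3-C6 forms and Si3-C5 breaks. C5-C9 rises to a double bond, and C9-C6 drops to a single bond.

You need two conventions for the walk along the path. What follows is electronic energy at B3LYP-D3(BJ)/def2-SVP in the gas phase wherever nothing else is named, with each barrier counted from the minimum at the reactant end of the path. Also, by bond order is meant the Wiberg bond order in the IAO basis.

Now keep your eye on Si3 and on the two carbons it is bonded to in the drawings, C6 and C5. 50% into the stretch of the path in which the bonds change, the electronic energy at B3LYP-D3(BJ)/def2-SVP in the gas phase stands at 47.3 kcal/mol above the minimum at the reactant end of the path; Si3-C6 is 2.40 Å long (bond order 0.20), Si3-C5 is 2.33 Å long (0.29).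

Where does the transition state lie? The transition state lies at 54% of the stretch of the path in which the bonds change.

How far have the bond changes come there? Judged by how far the bond changes have come at the transition state, 51% on average (under 40% early, over 60% late), the transition state is central; the per cent of the stretch says where it lies on the way, which is another measure.

How high is the barrier? For this path the calculation finds a barrier in electronic energy above the minimum at the reactant end of the path at B3LYP-D3(BJ)/def2-SVP in the gas phase that comes to 47.6 kcal/mol. Right beside it stands a barrier in electronic energy above the minimum at the reactant end of the path at ωB97M-V/def2-TZVP//B3LYP-D3(BJ)/def2-SVP in the gas phase that comes to 45.9 kcal/mol. The path runs in one stage.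

Go on along the path, and look once more at Si3, C6 and C5. 75% into the stretch of the path in which the bonds change, the electronic energy at B3LYP-D3(BJ)/def2-SVP in the gas phase stands at 40.1 kcal/mol above the minimum at the reactant end of the path; Si3-C6 is 2.15 Å long (bond order 0.55), Si3-C5 is 2.60 Å long (0.08). Mind you, the point at 75% of that stretch is not the path's end: its energy stands 39.7 kcal/mol above the minimum at the product end of the path. The step comes out with a 0.4 kcal/mol reaction energy in electronic energy between the minima at the two ends of the path at B3LYP-D3(BJ)/def2-SVP in the gas phase.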